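At the reactant end of the path there are two partners, the nitronate `[O-][N+:2]([O-])=[C:1]1CCCC1` and the aldehyde `CC(C)(F)[CH:6]=[O:4]`, and no bond joins them. The step as a whole reads `[O-][N+:2]([O-])=[C:1]1CCCC1.CC(C)(F)[CH:6]=[O:4]>>CC(C)(F)[C@H:6]([C:1]1([N+:2](=O)[O-])CCCC1)[O-:4]`. As drawn, from left to right, this step is an addition of a nitronate to an aldehyde, the carbon-carbon step of the Henry reaction.

Take the nitronate. It contains a five-membered ring of carbon atoms. C1 belongs to that ring and is doubly bonded to N2. N2 carries a formal positive charge and two oxygen atoms, each with a formal negative charge. In the aldehyde, the carbon C6 bears one hydrogen, is doubly bonded to O4 and is joined to a carbon that holds a fluorine atom and two methyl groups.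

The right-hand side of the drawing shows what must change. C1 and C6 are joined there: C1-C6 forms. C1-N2 drops to a single bond, one bond from N2 to oxygen rises to a double bond, and N2 now belongs to a nitro group on the ring carbon C1. C6-O4 drops to a single bond, and O4 carries the formal negative charge of the product.

Two conventions govern the figures that come next. The level is B3LYP-D3(BJ)/ma-def2-SVP (with p functions on hydrogen) in a conductor-like polarizable continuum model of dimethyl sulfoxide, the energies are given in electronic energy and a barrier is counted from the complex of the two partners, unless something else is named; the geometries were optimised in that medium too. The bond orders are of Wiberg's kind, in the IAO basis and the charges are IAO charges. The path has a single stage.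

The atoms to watch are C1 and C6, and the bond to read is C1-C6. At 1% of the stretch of the path in which the bonds change, the electronic energy at B3LYP-D3(BJ)/ma-def2-SVP (with p functions on hydrogen) in a conductor-like polarizable continuum model of dimethyl sulfoxide is 0.9 kcal/mol above the complex of the two partners, with C1-C6 at 2.79 Å (bond order 0.07).

At what point of the stretch is C1-C6 midway through its change? C1-C6 reaches half of its change at 72% of the stretch of the path in which the bonds change.

Where does the transition state lie? The transition state is reached at 79% of that stretch. The bond to look at there is again C1-C6. At 79% of the stretch of the path in which the bonds change, the electronic energy at B3LYP-D3(BJ)/ma-def2-SVP (with p functions on hydrogen) in a conductor-like polarizable continuum model of dimethyl sulfoxide is 6.0 kcal/mol above the complex of the two partners, with C1-C6 at 1.99 Å (bond order 0.50). For the step from end to end, the calculation finds a reaction energy of 4.4 kcal/mol at B3LYP-D3(BJ)/ma-def2-SVP (with p functions on hydrogen) in a conductor-like polarizable continuum model of dimethyl sulfoxide, in electronic energy, between the minima at the two ends of the path.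

How high is the climb? The summit of this path stands at a barrier of 6.0 kcal/mol at B3LYP-D3(BJ)/ma-def2-SVP (with p functions on hydrogen) in a conductor-like polarizable continuum model of dimethyl sulfoxide, in electronic energy, above the complex of the two partners. Beside it stands a barrier of 6.6 kcal/mol at ωB97M-V/def2-TZVP//B3LYP-D3(BJ)/ma-def2-SVP (with p functions on hydrogen) in a conductor-like polarizable continuum model of dimethyl sulfoxide, in electronic energy, above the complex of the two partners.

How far has the bond change come at the transition state? Judged by how far the bond change has come at the transition state, 63% (under 40% early, over 60% late), the transition state is late; the per cent of the stretch says where it lies on the way, which is another measure.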